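The forecaster saw the two drawn structures, the list of bonds that change, and the method and medium to be used; it saw no energy, no length and no bond order from the calculation. The reaction is `C1N[C@H:5]1[C@H:1]1C[NH:7]1>>C1N[C@H:5]1[NH+:7]1C[CH-:1]1`. In the reactant `C1N[C@H:5]1[C@H:1]1C[NH:7]1` two three-membered rings, each made of two carbons and one nitrogen, are joined through C5-C1. C1 and N7 are neighbours within one of these rings, and C5 belongs to the other. In the step C5-C1 breaks and C5-N7 forms. C5 therefore moves from one ring atom to the adjacent one, and the three reacting atoms form a ring of three at the transition state. In the product `[CH-:1]1C[NH+:7]1[C@H:5]1CN1` N7 is drawn with a formal positive charge and four bonds, and C1 with a formal negative charge, both within the same three-membered ring.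

The forecaster reasoned that a product with separated charges and an unsupported carbanion would lie very high in energy in the absence of any medium. It thought that nothing attached to C5 would help the migration. From this the forecaster inferred that the transition state should stand close to the product side. The forecaster pictured C5 hovering over the edge between C1 and N7, with the old bond expected to be stretched well beyond a single bond and the new bond expected to be near its final length. The barrier was expected to consist of the energy cost of the product with an added increment for the reverse collapse.

The geometry comes before the energy. The calculation starts with a C5-C1 distance of 1.50 Å at the reactant end of the path and ends with a C5-N7 distance of 1.45 Å at the product end of the path. At the saddle point the calculation gives C5-N7 at 1.73 Å and C5-C1 at 1.90 Å at the transition state. For the electronic description, the charges are IAO charges and the bond orders are of Wiberg's kind, in the IAO basis, at B3LYP-D3(BJ)/def2-SVP. On that footing the calculation gives C5-N7 with a bond order of 0.58 at the transition state and C5-C1 with a bond order of 0.48. As a measure of position, on average the two forming and breaking bonds stand at 56% of their change in bond order. The charges at the migration origin are -0.04 e on C1 at the reactant end of the path and -0.28 e on C1 at the transition state. As for the course of the path, the path runs in one stage.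

The energies need a convention: barriers are counted from the minimum at the reactant end of the path; unless something else is named they are given in electronic energy, in the gas phase, at M06-2X/def2-TZVP//B3LYP-D3(BJ)/def2-SVP. The calculation gives a reaction energy of 61.2 kcal/mol in electronic energy between the minima at the two ends of the path at M06-2X/def2-TZVP//B3LYP-D3(BJ)/def2-SVP in the gas phase. For the climb it gives a barrier of 107.1 kcal/mol in electronic energy above the minimum at the reactant end of the path at M06-2X/def2-TZVP//B3LYP-D3(BJ)/def2-SVP in the gas phase.

The guesses can now be taken one at a time. On the forming bond, the blind forecast of 1.75 Å for C5-N7 at the transition state came out 0.02 Å too long, which counts as a hit. On the breaking bond, the forecast of 2.10 Å for C5-C1 came out 0.20 Å too long. On the place of the saddle point along the path, the blind forecast that the transition state would be late does not hold: the saddle point is central. On the energy, the blind forecast of 62.0 kcal/mol for the barrier in electronic energy above the minimum at the reactant end of the path at M06-2X/def2-TZVP//B3LYP-D3(BJ)/def2-SVP in the gas phase came out 45.1 kcal/mol too low.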